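Two bonds have to be made in `N#CC/[C:4](=[CH:2]\COC[CH:9]=[CH2:1])[CH:8]=[CH2:3]>>N#CC[C:4]1=[CH:8][CH2:3][CH2:1][C@@H:9]2COC[C@H:2]21`: C2-C9 and C3-C1. No bond is drawn as broken. Instead, C2-C4, C8-C3 and C9-C1 each drop to a single bond, and C4-C8 rises to a double bond. As drawn, from left to right, this step is an intramolecular Diels-Alder reaction.

In the reactant, C3, C8, C4 and C2 form a conjugated chain of four carbons, and C4 carries the cyanomethyl group. C9 and C1 are the two carbons of the remaining double bond. C2 and C9 are linked through a methylene, an ether oxygen and a second methylene. The product is drawn with an all-carbon six-membered ring fused to a five-membered ring that holds the oxygen, and the six-membered ring keeps one double bond.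

How high is the barrier to this step? From which starting point is that height counted, and how far does the figure move when the level of theory changes? Several numbers belong to one and the same saddle point, and the convention comes ahead of them. In what follows, energies are given in electronic energy at ωB97M-V/def2-TZVP//B3LYP-D3(BJ)/def2-SVP in the gas phase and a barrier is counted from the reactant at its lowest located minimum, unless something else is named.

The optimised saddle point has a trans ring fusion. On this convention, the calculation arrives at a barrier of 25.0 kcal/mol in electronic energy above the reactant at its lowest located minimum at ωB97M-V/def2-TZVP//B3LYP-D3(BJ)/def2-SVP in the gas phase. The minimum at the reactant end of the path is a starting point of its own. Referred to it, the same saddle point carries a barrier of 23.8 kcal/mol in electronic energy above the minimum at the reactant end of the path at ωB97M-V/def2-TZVP//B3LYP-D3(BJ)/def2-SVP in the gas phase.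

The level of theory is the second thing that can be varied here, and the geometries stay as they are. Side by side, the barrier in electronic energy above the reactant at its lowest located minimum in the gas phase, always with the saddle point and the minima on both sides as optimised at B3LYP-D3(BJ)/def2-SVP, comes to 21.5 kcal/mol at B3LYP-D3(BJ)/def2-SVP, 25.9 kcal/mol at B3LYP/6-31G(d), 22.4 kcal/mol at B3LYP-D3(BJ)/def2-TZVP, 19.3 kcal/mol at PBE0-D3(BJ)/def2-SVP and 25.0 kcal/mol at ωB97M-V/def2-TZVP. Three of these values can also be set against the level of the geometries themselves. For the first of these, going from B3LYP-D3(BJ)/def2-SVP to B3LYP/6-31G(d)//B3LYP-D3(BJ)/def2-SVP, in electronic energy in the gas phase, raises the barrier, counted from the reactant at its lowest located minimum, by 4.4 kcal/mol. For the second, going from B3LYP-D3(BJ)/def2-SVP to B3LYP-D3(BJ)/def2-TZVP//B3LYP-D3(BJ)/def2-SVP, in electronic energy in the gas phase, moves the barrier, counted from the reactant at its lowest located minimum, by 0.9 kcal/mol: the two values count as about the same. For the third, going from B3LYP-D3(BJ)/def2-SVP to PBE0-D3(BJ)/def2-SVP//B3LYP-D3(BJ)/def2-SVP, in electronic energy in the gas phase, lowers the barrier, counted from the reactant at its lowest located minimum, by 2.2 kcal/mol.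

Where does the step lead? The path ends at a reaction energy of -36.9 kcal/mol in electronic energy between the minima at the two ends of the path at B3LYP-D3(BJ)/def2-SVP in the gas phase. The calculation reaches a reaction energy of -40.1 kcal/mol in electronic energy between the minima at the two ends of the path at ωB97M-V/def2-TZVP//B3LYP-D3(BJ)/def2-SVP in the gas phase.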